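`C/[N:8]=[N+:7](\C)[N-:6]C(=O)C(F)F.C[C:3]#[CH:9]`

Groups at the reacting atoms, straight off the drawing: a methyl group on N8, a methyl group on N7, a difluoroacetyl group on N6, a methyl group on C3 and a hydrogen on C9, all in `C/[N:8]=[N+:7](\C)[N-:6]C(=O)C(F)F.C[C:3]#[CH:9]>>C[N:8]1[N:7](C)[N:6](C(=O)C(F)F)[CH:9]=[C:3]1C`.

The step drawn here, read from left to right, is a 1,3-dipolar cycloaddition of an azimine to an alkyne.

Left-hand partner first. It is an open chain of three nitrogens, N8, N7 and N6, with formal charges: plus on the central N7, minus on N6. N8 is joined to N7 by a double bond, and N7 to N6 by a single bond. The acyl group is attached to N6 through its carbonyl carbon, and the carbon beyond that one bears two fluorines and a hydrogen. The molecule as a whole is neutral. The other partner is the alkyne `[CH:9]#[C:3]C`, a chain of three carbons with a terminal triple bond, C3-C9. C3 is the inner alkyne carbon and carries the methyl group; C9 is the end carbon and carries the hydrogen.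

Now the pairing as drawn. The two ends of the nitrogen chain meet the two ends of the triple bond: N8, with its methyl group, bonds to C3, which also has a methyl group, and N6, with its acyl group, bonds to C9. Two bonds form, N8-C3 and N6-C9, in the same step. N8-N7 drops to a single bond. C3-C9, triple in the alkyne, is a double bond in the product. The product, `C[C:3]1=[CH:9][N:6](C(=O)C(F)F)[N:7](C)[N:8]1C`, is an uncharged five-membered ring of three nitrogens and two carbons, new in that N8 and N6 are now each bonded to a ring carbon.

Gas phase, electronic energies, barriers from the separated molecules; the geometries come from B3LYP-D3(BJ)/def2-SVP.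

This step's barrier reads 16.0 kcal/mol at B3LYP/def2-SVP and 7.6 kcal/mol at B3LYP-D3(BJ)/def2-SVP, a move by -8.4 kcal/mol.

The class's own record, 255 steps computed alike: a median move of -8.8 kcal/mol, eight of ten from -10.2 kcal/mol to -7.4 kcal/mol: this step lies inside that span.

In eight of ten or more of these steps the class's median, added to the barrier at B3LYP/def2-SVP, gave the barrier at B3LYP-D3(BJ)/def2-SVP to within 1.4 kcal/mol: on a next step of the class computed alike allow for that much.

Held against this step: the sum, 7.2 kcal/mol, lies 0.4 kcal/mol from the barrier at B3LYP-D3(BJ)/def2-SVP, 7.6 kcal/mol: inside the allowance.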